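`COC[C@@H]1C[N:4]([Si:3](C)(C)C)[C:5]1=[O:1]`

What sits around the reacting atoms? The silicon atom Si3 carries three methyl groups and stands on the ring nitrogen N4. N4 is bonded to the carbonyl carbon C5, and C5 holds the carbonyl oxygen O1. The ring of the reactant has four atoms: N4, C5 and two further carbons. A methoxymethyl group stands on the ring carbon next to C5.

The step as drawn is `COC[C@@H]1C[N:4]([Si:3](C)(C)C)[C:5]1=[O:1]>>COC[C@@H]1C[N:4]=[C:5]1[O:1][Si:3](C)(C)C`.

The step drawn here, read from left to right, is a 1,3-shift of a silyl group from nitrogen to oxygen.

Which bonds change? Si3-O1 forms and Si3-N4 breaks. N4-C5 rises to a double bond, and C5-O1 drops to a single bond.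

What could one foresee from these structures alone? The forecaster pictured silicon partly bonded to both nitrogen and oxygen at the saddle point. It reasoned that silicon tolerates such a geometry well. The forecaster expected the four-membered ring to raise the barrier somewhat above that of an open-chain amide. For the energy of the product, the stronger silicon-oxygen bond should favour the right-hand side. The forecaster expected the lost amide conjugation and the carbon-nitrogen double bond inside the ring to outweigh that preference. The product would then lie uphill of the reactant.

How high is the saddle point? Unless something else is named, an energy here is an electronic energy at ωB97M-V/def2-TZVP on geometries from B3LYP-D3(BJ)/def2-SVP in the gas phase, and a barrier is counted from the reactant at its lowest located minimum. The calculation places it at a barrier of 36.0 kcal/mol in electronic energy above the reactant at its lowest located minimum at ωB97M-V/def2-TZVP//B3LYP-D3(BJ)/def2-SVP in the gas phase. The blind forecast of 28.0 kcal/mol for the barrier in electronic energy above the reactant at its lowest located minimum at ωB97M-V/def2-TZVP//B3LYP-D3(BJ)/def2-SVP in the gas phase lies 8.0 kcal/mol under the calculated value.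

What happens to that number from one kind of energy to the next? The first correction brings a barrier of 35.4 kcal/mol in electronic energy with zero-point energy above the reactant at its lowest located minimum at ωB97M-V/def2-TZVP//B3LYP-D3(BJ)/def2-SVP in the gas phase. The enthalpy of activation is the enthalpy of the saddle point minus that of the reactant, with zero-point and thermal energy counted on both. For this step the calculation reports a barrier of 35.0 kcal/mol in enthalpy above the reactant at its lowest located minimum at ωB97M-V/def2-TZVP//B3LYP-D3(BJ)/def2-SVP in the gas phase. Next comes a barrier of 36.3 kcal/mol in free energy (harmonic, 1 atm) above the reactant at its lowest located minimum at ωB97M-V/def2-TZVP//B3LYP-D3(BJ)/def2-SVP in the gas phase. A change of standard state brings a barrier of 36.3 kcal/mol in free energy (harmonic, 1 M) above the reactant at its lowest located minimum at ωB97M-V/def2-TZVP//B3LYP-D3(BJ)/def2-SVP in the gas phase. A separate treatment of the soft vibrations yields a barrier of 36.0 kcal/mol in free energy (low modes after Grimme, 1 atm) above the reactant at its lowest located minimum at ωB97M-V/def2-TZVP//B3LYP-D3(BJ)/def2-SVP in the gas phase. With the other standard state, that treatment yields a barrier of 36.0 kcal/mol in free energy (low modes after Grimme, 1 M) above the reactant at its lowest located minimum at ωB97M-V/def2-TZVP//B3LYP-D3(BJ)/def2-SVP in the gas phase.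

From where else can the count start? A second zero stands at the end of the path itself. From that zero the climb comes out as a barrier of 34.7 kcal/mol in electronic energy above the minimum at the reactant end of the path at ωB97M-V/def2-TZVP//B3LYP-D3(BJ)/def2-SVP in the gas phase.

Where does the step lead? The step comes out with an 8.3 kcal/mol reaction energy in electronic energy between the minima at the two ends of the path at ωB97M-V/def2-TZVP//B3LYP-D3(BJ)/def2-SVP in the gas phase. The calculation also reports a 12.8 kcal/mol reaction energy in electronic energy between the minima at the two ends of the path at B3LYP-D3(BJ)/def2-SVP in the gas phase. It further reports a 9.6 kcal/mol reaction energy in electronic energy between the separate, relaxed molecules of the two sides at ωB97M-V/def2-TZVP//B3LYP-D3(BJ)/def2-SVP in the gas phase. The blind forecast of 4.0 kcal/mol for the reaction energy in electronic energy between the separate, relaxed molecules of the two sides at ωB97M-V/def2-TZVP//B3LYP-D3(BJ)/def2-SVP in the gas phase lies 5.6 kcal/mol under the calculated value.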